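`Brc1ccc([C:3]2=[CH:7][CH2:5][N:2]=[N:8][CH2:4]2)cc1`

Which bonds have to be broken and made, starting from C5-N2 and C4-N8, in the step `Brc1ccc([C:3]2=[CH:7][CH2:5][N:2]=[N:8][CH2:4]2)cc1>>Brc1ccc([C:3]([CH:7]=[CH2:5])=[CH2:4])cc1.[N:2]#[N:8]`, and which molecules stand on each side?

The step drawn here, read from left to right, is a retro-Diels-Alder loss of dinitrogen from a 3,6-dihydropyridazine to a diene.

The two bonds that have to break are C5-N2 and C4-N8, and no pair of atoms that is unbonded on the left becomes bonded on the right. The left side is one molecule, `Brc1ccc([C:3]2=[CH:7][CH2:5][N:2]=[N:8][CH2:4]2)cc1`, a six-membered ring of four carbon atoms and two adjacent nitrogen atoms. In this ring N2 and N8 are joined by a double bond, and C3 and C7 are joined by another. The right side is two molecules, the diene `[CH2:5]=[CH:7][C:3](=[CH2:4])c1ccc(Br)cc1` and dinitrogen `[N:2]#[N:8]`. C7-C3 drops to a single bond. C5-C7 rises to a double bond, and C3-C4 rises to a double bond as well. N8-N2 is drawn as a triple bond in dinitrogen, which holds no other atoms. The diene's four-carbon chain runs C4, C3, C7, C5, with C4 and C5 as its methylene ends. C4 and C5 carry two hydrogen atoms each, on both sides of the step. C7 carries one hydrogen atom, and C3 carries a para-bromophenyl group.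

Geometries, harmonic frequencies and energies are all computed at B3LYP-D3(BJ)/def2-SVP in the gas phase; the two reaction energies told here are taken between the separate, relaxed molecules of the two sides, as the product side's energy less the reactant side's; in this class one molecule becomes two; 298.15 K, every species an ideal gas at 1 atm. In electronic energy the reaction energy is -29.7 kcal/mol, in free energy -44.5 kcal/mol: this step's correction comes to -14.8 kcal/mol. -12.3 kcal/mol is the entropy term by itself: splitting one molecule into two trades vibration for translation and rotation; the remaining -2.5 kcal/mol of the correction comes from zero-point energy and thermal enthalpy. Over all 8,144 computed steps in which one molecule becomes two, whatever their class, none larger than 24 non-hydrogen atoms, the correction has a median of -15.1 kcal/mol, and four in five lie between -17.1 kcal/mol and -13.3 kcal/mol; so a step of no known class is estimated by its electronic reaction energy less 15.1 kcal/mol, with 2.0 kcal/mol as the margin. That margin comes from the steps counted, most of which lose a small molecule, and does not hold for every class: many steps that split a molecule take off about 18 kcal/mol. For the 345 steps counted in this class alone the correction has a median of -14.8 kcal/mol and spans -15.4 kcal/mol to -14.1 kcal/mol in four cases of five; this step's own correction lies inside that range. To estimate the reaction energy in free energy of a further step of this class, take 14.8 kcal/mol off its electronic reaction energy and allow 0.7 kcal/mol, that range's farthest reach from its median; such a margin covers the correction alone and says nothing of how accurate either reaction energy is. Here the rule by the count of molecules yields -44.8 kcal/mol and the calculation -44.5 kcal/mol: a gap of 0.3 kcal/mol, inside that rule's margin of 2.0 kcal/mol. The class's rule on this step: -29.7 kcal/mol less 14.8 kcal/mol gives -44.5 kcal/mol, which is the computed value to the tenth; the nearer estimate is the class's. On the same geometries the more reliable ωB97M-V/def2-TZVP gives this step an electronic reaction energy of -35.5 kcal/mol.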